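`CC(=O)[N-:9]/[N+:7](C)=[N:5]/C(F)F.FC(F)[C:8]#[CH:4]>>CC(=O)[N:9]1[N:7](C)[N:5](C(F)F)[CH:4]=[C:8]1C(F)F`

`CC(=O)[N-:9]/[N+:7](C)=[N:5]/C(F)F.Cl[C:8]#[CH:4]>>CC(=O)[N:9]1[N:7](C)[N:5](C(F)F)[CH:4]=[C:8]1Cl`

As drawn, from left to right, either reaction is a 1,3-dipolar cycloaddition of an azimine to an alkyne.

What stays the same in both reactions is the azimine, a chain of three nitrogen atoms. N9 carries an acetyl group and a formal negative charge; the central N7 carries a methyl group and a formal positive charge; N5, joined to N7 by a double bond, carries a difluoromethyl group. The partner in each case is a terminal alkyne whose triple bond lies between C4, which bears a hydrogen atom, and C8, which bears a substituent. The bond changes as drawn are also common to the two reactions. Two bonds form, N5-C4 and N9-C8, and no bond breaks. N5-N7 drops to a single bond, and C4-C8, a triple bond in the alkyne, stands as a double bond in the product. The formal charges on N9 and N7 are gone from the drawing of the product. The one group that differs is the substituent on C8: a difluoromethyl group in the difluoromethyl member, a chlorine atom in the chloro member. It sits directly on a reacting atom, the carbon at which N9-C8 forms. The difluoromethyl group on N5 is a separate group, present in both members and left unchanged. Each product is a neutral five-membered ring of N9, N7, N5, C4 and C8, with the acetyl group on N9, the methyl group on N7, the difluoromethyl group on N5, a hydrogen atom on C4 and the varied group on C8.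

The energies at both levels rest on the geometries optimised at B3LYP-D3(BJ)/def2-SVP; the zero of both barriers is the separated molecules; two barriers that lie 1.0 kcal/mol or less apart count as too close to call; electronic energy and the gas phase apply to every barrier here.

At M06-2X/def2-TZVP, the difluoromethyl member has a barrier of 10.3 kcal/mol and the chloro member one of 16.9 kcal/mol; between the two lies a gap of 6.6 kcal/mol, the difluoromethyl member being the lower.

For the difluoromethyl member the barrier at ωB97M-V/def2-TZVP is 10.1 kcal/mol, for the chloro member it is 16.0 kcal/mol: the difluoromethyl member has the lower barrier, by 5.9 kcal/mol.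

Going from M06-2X/def2-TZVP to ωB97M-V/def2-TZVP, the barrier of the difluoromethyl member moves by -0.2 kcal/mol, that of the chloro member by -0.9 kcal/mol; with its sign, as the chloro member's barrier less the difluoromethyl member's, the gap reads +6.6 kcal/mol and then +5.9 kcal/mol: a move of 0.7 kcal/mol.

Over 570 counted pairs, made of 377 reactions of this class, a single barrier moves by a median of 1.0 kcal/mol, the gap of a pair by a median of 0.4 kcal/mol, signs left aside; eight of ten gaps stay within 0.8 kcal/mol; the order that is called at M06-2X/def2-TZVP, in 402 pairs, stands at ωB97M-V/def2-TZVP in 358, is turned round in none and is too close to call in 44; this pair is among those counted.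

As for a further pair of this class, take the gap at M06-2X/def2-TZVP as the estimate of the gap at ωB97M-V/def2-TZVP, usually to within 0.8 kcal/mol; the barriers themselves move at least twice as far: 1.0 kcal/mol in the median against 0.4 kcal/mol; how true either level is lies outside these numbers.

With 0.7 kcal/mol, the move of this pair's gap lies within the allowance of 0.8 kcal/mol; and the order stands: the lower barrier is the difluoromethyl member's at M06-2X/def2-TZVP and at ωB97M-V/def2-TZVP.

How often such an estimate holds was counted on some computed cases of the class; for further cases it may hold less often.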